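In the azide `CC[N:5]=[N+:4]=[N-:1]` an ethyl group sits on N5, at one end of the chain of three nitrogens, and N1 at the other end bears no substituent. In the alkyne `[CH:6]#[C:8]Cc1cccnc1` C6 is the terminal carbon and carries a hydrogen, while C8 carries a methylene group attached to a pyridine ring. With labels on the reacting atoms, the step is `CC[N:5]=[N+:4]=[N-:1].c1cncc(C[C:8]#[CH:6])c1>>CC[n:5]1[n:4][n:1][cH:6][c:8]1Cc1cccnc1`. The step drawn here, read from left to right, is a 1,3-dipolar cycloaddition of an azide to an alkyne. Two bonds form, N5-C8 and N1-C6, so the carbon with the methylene group ends up on the ethyl-bearing nitrogen, and the product holds a ring of five atoms: N5, N4, N1, C6 and C8.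

At the saddle point the reacting atoms form a ring of five atoms. That saddle point and the minima on both sides were optimised at B3LYP-D3(BJ)/def2-SVP in the gas phase; every other level is a single point on those geometries. How high does the saddle point lie above the separated molecules, how much energy separates the two sides of the step, and how far do these numbers differ from level to level? What follows is electronic energy at B3LYP-D3(BJ)/def2-SVP in the gas phase wherever nothing else is named, with each barrier counted from the separated molecules. The calculation starts with a barrier in electronic energy above the separated molecules at B3LYP-D3(BJ)/def2-SVP in the gas phase that comes to 10.2 kcal/mol. Beside it stands a reaction energy in electronic energy between the separate, relaxed molecules of the two sides at B3LYP-D3(BJ)/def2-SVP in the gas phase that comes to -78.2 kcal/mol.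

The next level, B3LYP-D3(BJ)/def2-TZVP, keeps the functional of the optimisation and changes the basis set. Its single point yields a barrier in electronic energy above the separated molecules at B3LYP-D3(BJ)/def2-TZVP//B3LYP-D3(BJ)/def2-SVP in the gas phase that comes to 14.8 kcal/mol. With B3LYP-D3(BJ)/def2-SVP as the reference, B3LYP-D3(BJ)/def2-TZVP//B3LYP-D3(BJ)/def2-SVP gives a barrier, counted from the separated molecules, that is 4.6 kcal/mol higher, in electronic energy in the gas phase. For the two sides of the step there is a reaction energy in electronic energy between the separate, relaxed molecules of the two sides at B3LYP-D3(BJ)/def2-TZVP//B3LYP-D3(BJ)/def2-SVP in the gas phase that comes to -69.8 kcal/mol.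

Then comes B3LYP/6-31G(d). This single point yields a barrier in electronic energy above the separated molecules at B3LYP/6-31G(d)//B3LYP-D3(BJ)/def2-SVP in the gas phase that comes to 18.0 kcal/mol. With B3LYP-D3(BJ)/def2-SVP as the reference, B3LYP/6-31G(d)//B3LYP-D3(BJ)/def2-SVP gives a barrier, counted from the separated molecules, that is 7.8 kcal/mol higher, in electronic energy in the gas phase. Its counterpart for the whole step is a reaction energy in electronic energy between the separate, relaxed molecules of the two sides at B3LYP/6-31G(d)//B3LYP-D3(BJ)/def2-SVP in the gas phase that comes to -71.0 kcal/mol.

Two further levels share one functional and differ in basis set. One of them has a barrier in electronic energy above the separated molecules at M06-2X/6-31G(d)//B3LYP-D3(BJ)/def2-SVP in the gas phase that comes to 14.4 kcal/mol. With B3LYP-D3(BJ)/def2-SVP as the reference, M06-2X/6-31G(d)//B3LYP-D3(BJ)/def2-SVP gives a barrier, counted from the separated molecules, that is 4.2 kcal/mol higher, in electronic energy in the gas phase. For the whole step it has a reaction energy in electronic energy between the separate, relaxed molecules of the two sides at M06-2X/6-31G(d)//B3LYP-D3(BJ)/def2-SVP in the gas phase that comes to -83.4 kcal/mol. The other has a barrier in electronic energy above the separated molecules at M06-2X/6-311+G(d,p)//B3LYP-D3(BJ)/def2-SVP in the gas phase that comes to 16.5 kcal/mol. With B3LYP-D3(BJ)/def2-SVP as the reference, M06-2X/6-311+G(d,p)//B3LYP-D3(BJ)/def2-SVP gives a barrier, counted from the separated molecules, that is 6.3 kcal/mol higher, in electronic energy in the gas phase. Its entry for the whole step is a reaction energy in electronic energy between the separate, relaxed molecules of the two sides at M06-2X/6-311+G(d,p)//B3LYP-D3(BJ)/def2-SVP in the gas phase that comes to -77.6 kcal/mol.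

One further functional remains, at ωB97X-D/6-311+G(d,p). The saddle point there stands at a barrier in electronic energy above the separated molecules at ωB97X-D/6-311+G(d,p)//B3LYP-D3(BJ)/def2-SVP in the gas phase that comes to 15.9 kcal/mol. With B3LYP-D3(BJ)/def2-SVP as the reference, ωB97X-D/6-311+G(d,p)//B3LYP-D3(BJ)/def2-SVP gives a barrier, counted from the separated molecules, that is 5.7 kcal/mol higher, in electronic energy in the gas phase. The step as a whole comes with a reaction energy in electronic energy between the separate, relaxed molecules of the two sides at ωB97X-D/6-311+G(d,p)//B3LYP-D3(BJ)/def2-SVP in the gas phase that comes to -79.7 kcal/mol.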